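On seeing `[H]/[N:1]=[CH:5]/C[C:7](C)([C:8]#C)[OH:9]` set beside `C#[C:8][CH:5](C[C:7](C)=[O:9])[NH2:1]`, the forecaster thought of a single pericyclic shift through a cyclic array of the reacting atoms. In the drawn structures the alkynyl carbon C8 is attached to the carbinol carbon C7, which also carries a methyl group and the hydroxyl group. The C7-C8 bond breaks and the C5-C8 bond forms at the imine carbon. The hydroxyl hydrogen H9 changes its partner: the O9-H9 bond breaks and the N1-H9 bond forms. The product is drawn with a ketone at C7 and an amino group at C5.

The forecaster reasoned that an alkynyl carbon could carry partial negative charge as it departs, and it reasoned that this would make the migration cheaper than that of a saturated alkyl group. The forecaster judged the imine nitrogen to be a good proton acceptor, and it expected the hydrogen transfer to cost little. Even so, the forecaster argued that cleaving a carbon-carbon bond in a neutral cyclic array would be costly, and its barrier estimate should be understood as a balance of these considerations. For the geometry, the forecaster expected the new carbon-carbon contact to be long at the saddle point, since it thought that such bonds in cyclic shifts form at large separation. The hydrogen was expected to stand roughly midway between oxygen and nitrogen. The forecaster assumed that bond making and bond breaking would be balanced, and from this it concluded that the transition state would be central.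

The optimised saddle point is a ring of six reacting atoms. Across the carbon-carbon contact that closes this ring, the geometry has C5-C8 at 2.25 Å at the transition state, against C5-C8 at 1.48 Å at the product end of the path. The blind forecast of 2.20 Å for C5-C8 at the transition state came out 0.05 Å too short, which counts as a hit. The carbon-carbon bond being given up stands as C7-C8 at 1.98 Å, having started as C7-C8 at 1.49 Å at the reactant end of the path. On the hydrogen side, the structure shows O9-H9 at 1.66 Å at the transition state and N1-H9 at 1.07 Å. For the oxygen-hydrogen separation, the forecast of 1.25 Å for O9-H9 came out 0.41 Å too short.

Energies need a convention: what follows is electronic energy at ωB97M-V/def2-TZVP on geometries from B3LYP-D3(BJ)/def2-SVP in the gas phase wherever nothing else is named, with each barrier counted from the minimum at the reactant end of the path. The climb to this saddle point comes out as a 51.1 kcal/mol barrier in electronic energy above the minimum at the reactant end of the path at ωB97M-V/def2-TZVP//B3LYP-D3(BJ)/def2-SVP in the gas phase. The blind forecast of 36.0 kcal/mol for the barrier in electronic energy above the minimum at the reactant end of the path at ωB97M-V/def2-TZVP//B3LYP-D3(BJ)/def2-SVP in the gas phase came out 15.1 kcal/mol too low. Across the whole step the calculation finds a reaction energy of -8.4 kcal/mol in electronic energy between the minima at the two ends of the path at ωB97M-V/def2-TZVP//B3LYP-D3(BJ)/def2-SVP in the gas phase.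

What remains is how far each bond has come at the saddle point, and here charges are IAO charges and bond orders are Wiberg bond orders in the IAO basis, at B3LYP-D3(BJ)/def2-SVP. For the hydrogen transfer, O9-H9 has made 84% of its change in bond order at the transition state, and N1-H9 has made 81% of its change in bond order. For the two carbon-carbon bonds, C7-C8 has made 53% of its change in bond order, while C5-C8 has made 23% of its change in bond order. Over the set, the four forming and breaking bonds have made 60% of their change in bond order on average, and the analysis assigns a synchronicity of 0.76 at the transition state. As to where the saddle point lies on the path, the blind forecast that the transition state would be central does not hold: the transition state is late.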